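`COC(=O)[N-:6]/[N+:8](C)=[N:9]/C.FC(F)[C:4]#[CH:2]`

Start with the ring: at the transition state the reacting atoms form a ring of five, N6, N8, N9, C4 and C2, and the reaction as drawn is `COC(=O)[N-:6]/[N+:8](C)=[N:9]/C.FC(F)[C:4]#[CH:2]>>COC(=O)[N:6]1[N:8](C)[N:9](C)[C:4](C(F)F)=[CH:2]1`.

Take the left partner, `C/[N:9]=[N+:8](\C)[N-:6]C(=O)OC`: three nitrogens in a row, N6, N8 and N9. N6 bears the ester group and a formal minus charge, N8 bears a methyl group and a formal plus charge, and N9 bears the other methyl group. N8 and N9 are joined by a double bond, N6 and N8 by a single bond. So the chain has two ends, N6 and N9, with N8 in the middle.

The other partner, `[CH:2]#[C:4]C(F)F`, is a terminal alkyne: C2 is the end carbon with its hydrogen, C4 carries the difluoromethyl group, and the two are joined by a triple bond.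

Two chain ends, two alkyne carbons, so each end takes one carbon and a ring closes. Which end goes to which carbon? As drawn, N9 meets C4 and N6 meets C2. The nitrogen with the ester group lands on the carbon with the hydrogen, and the methyl-bearing N9 lands on the carbon with the difluoromethyl group.

The product is `COC(=O)[N:6]1[CH:2]=[C:4](C(F)F)[N:9](C)[N:8]1C`, a five-membered ring with one double bond in it, between C4 and C2. N6, N8 and N9 each have three single bonds, and the formal charges of the chain are gone. Nothing leaves: the product holds every atom of both partners.

How high is the barrier on the way to this ring?

Energies are electronic, at B3LYP-D3(BJ)/def2-SVP; the barrier is counted from the complex of the two partners; each number in a solvent rests on single points at the gas-phase geometries and is set against the gas phase; 0.5 kcal/mol or less counts as about the same.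

The calculation finds a barrier of 12.7 kcal/mol in the gas phase for this step.

In the conductor-like model acetonitrile raises the barrier by 1.3 kcal/mol and toluene raises it by 0.7 kcal/mol.

C2 keeps its hydrogen through this step, and C4 keeps its difluoromethyl group.

In SMD acetonitrile raises the barrier by 0.4 kcal/mol and toluene lowers it by 0.4 kcal/mol: both count as about the same as in the gas phase.

For toluene SMD leaves the barrier 1.1 kcal/mol below the conductor-like model's, the larger of the two gaps between the models.

N6 keeps its ester group, and N8 and N9 keep their methyl groups.

By charge is meant the IAO charge.

The labelled atoms are the three chain nitrogens N6, N8 and N9 and the two alkyne carbons C4 and C2: N9-C4 forms, N6-C2 forms, N9-N8 drops to a single bond and C4-C2 drops to a double bond.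

The labelled atoms bear 0.21 e less charge, whatever its sign, at the transition state than at the reactant end of the path.

Of every 100 steps computed alike whose labelled atoms bear over 0.10 e less charge, signs aside, at the transition state, acetonitrile in the conductor-like model lowers the barrier in 31, leaves it about the same in 36 and raises it in 33: this step is one of the 33 with the higher barrier; in SMD acetonitrile leaves this step's barrier about the same.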